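`C[C@]12C[C@H:3]1[CH2:9][O:2]2`

The bonds to be made and broken here all meet at C3, C9 and H9, and you can read them off the reaction as drawn: `C[C@]12C[C@H:3]1[CH2:9][O:2]2>>CC1([O+:2]=[CH-:9])C[CH2:3]1`. A class means here the same pattern of bonds that form, break or change their order, between the same elements; its members are steps of two public data sets, computed anew. What are you looking at on the left? Two small rings share one carbon-carbon bond, and five ring atoms make up the whole skeleton. One ring is a three-membered ring of carbon atoms: C3, a methylene carbon and a carbon that carries the methyl group. The other is a four-membered ring that holds that same methyl-bearing carbon, then C3, C9 and O2. Now look at the reacting atoms. C3 carries one hydrogen and stands at the shared bond. C9 carries two hydrogens, one of them H9, and is joined to C3 and O2. O2 links C9 to the methyl-bearing carbon. What has to happen? H9 moves from C9 to C3: C9-H9 breaks and C3-H9 forms. C3-C9 breaks as well, which opens the four-membered ring, and C9-O2 rises to a double bond. What is new on the right? The three-membered ring remains, and C3 is now a ring carbon with two hydrogens. C9 has become a terminal carbon with one hydrogen and a formal negative charge, and O2 bears a formal positive charge between C9 and the methyl-bearing carbon. And at the saddle point? There C3, C9 and H9 form a three-membered ring, and C9-O2 lies outside that ring. Counted from the minimum at the reactant end of the path: electronic energies, gas phase, geometries from B3LYP-D3(BJ)/def2-SVP throughout. 85.6 kcal/mol at M06-2X/def2-TZVP, 84.6 kcal/mol at ωB97M-V/def2-TZVP: this step's barrier moves by -1.0 kcal/mol between the two. Among the 223 steps of its class computed alike the median move is -0.8 kcal/mol; between -2.2 kcal/mol and -0.2 kcal/mol lie eight of ten: this step lies inside that span. For a next step of this class computed alike: add the class's median to the barrier at M06-2X/def2-TZVP and allow for 1.4 kcal/mol: in eight of ten or more of these steps the sum lay that near the barrier at ωB97M-V/def2-TZVP. For this step the sum is 84.8 kcal/mol and the barrier at ωB97M-V/def2-TZVP 84.6 kcal/mol: 0.2 kcal/mol apart, within the allowance; with nothing added the two barriers lie 1.0 kcal/mol apart; this step is one of the 223 steps counted.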